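Let's put the step on the board and start with what sits around the reacting atoms: `CCC(=O)[C:1]#[N+:3][S-:6].CC(C)(C)[C:9]#[CH:2]>>CCC(=O)[c:1]1[n:3][s:6][cH:2][c:9]1C(C)(C)C`. On the left, C1 carries the propanoyl group through its carbonyl carbon and has a triple bond to N3; N3 bears a formal positive charge, and S6, bonded to N3, bears a formal negative one. In the alkyne, C9 carries the tert-butyl group and C2 carries a single hydrogen. Each reacting carbon therefore has a distinct neighbour: a carbonyl carbon on C1, a quaternary carbon on C9, a hydrogen on C2. On the right we count a five-membered ring of C1, N3, S6, C2 and C9. C1-C9 and S6-C2 are the two new bonds, and the tert-butyl group ends up next to the propanoyl group on the ring.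

The step drawn here, read from left to right, is a 1,3-dipolar cycloaddition of a nitrile sulfide to an alkyne.

We optimise the saddle point and the minima on both sides at B3LYP-D3(BJ)/def2-SVP in gas phase, and every other level here is a single point on those structures. Two questions stand open on the board. How high is the barrier at the level of the optimisation, and what number does each of the other two levels give for this same saddle point?

For all that comes, barriers are counted from the separated molecules; unless something else is named they are given in electronic energy, in the gas phase, at B3LYP-D3(BJ)/def2-SVP. For the climb to the saddle point, the calculation gives a barrier of 8.5 kcal/mol in electronic energy above the separated molecules at B3LYP-D3(BJ)/def2-SVP in the gas phase. Between the two sides of the step we have a -82.7 kcal/mol reaction energy in electronic energy between the separate, relaxed molecules of the two sides at B3LYP-D3(BJ)/def2-SVP in the gas phase.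

Now we change the basis set alone and go to B3LYP-D3(BJ)/6-31G(d). The single points there yield a barrier of 7.6 kcal/mol in electronic energy above the separated molecules at B3LYP-D3(BJ)/6-31G(d)//B3LYP-D3(BJ)/def2-SVP in the gas phase. For the two sides they yield a -83.8 kcal/mol reaction energy in electronic energy between the separate, relaxed molecules of the two sides at B3LYP-D3(BJ)/6-31G(d)//B3LYP-D3(BJ)/def2-SVP in the gas phase. In electronic energy in the gas phase, the change from B3LYP-D3(BJ)/def2-SVP to B3LYP-D3(BJ)/6-31G(d)//B3LYP-D3(BJ)/def2-SVP moves the barrier, counted from the separated molecules, by 0.9 kcal/mol, which counts as about the same.

Next we change functional and basis set in one move and go to M06-2X/6-311+G(d,p). The saddle point now carries a barrier of 14.4 kcal/mol in electronic energy above the separated molecules at M06-2X/6-311+G(d,p)//B3LYP-D3(BJ)/def2-SVP in the gas phase. The two sides now show a -81.8 kcal/mol reaction energy in electronic energy between the separate, relaxed molecules of the two sides at M06-2X/6-311+G(d,p)//B3LYP-D3(BJ)/def2-SVP in the gas phase. In electronic energy in the gas phase, the change from B3LYP-D3(BJ)/def2-SVP to M06-2X/6-311+G(d,p)//B3LYP-D3(BJ)/def2-SVP raises the barrier, counted from the separated molecules, by 5.9 kcal/mol.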